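Look at the groups around the reacting atoms in this drawing: `CC[n:3]1[n:5][c:2](C2CCC2)[o:1][c:6]1=O>>CC[N-:3][N+:5]#[C:2]C1CCC1.O=[C:6]=[O:1]`. As drawn, from left to right, this step is a loss of carbon dioxide from a 1,3,4-oxadiazol-2(3H)-one to a nitrile imine. What sits at the reacting atoms of `CC[n:3]1[n:5][c:2](C2CCC2)[o:1][c:6]1=O`? You have a ring of five atoms, running O1, C2, N5, N3, C6 and back to O1. An ethyl group sits on N3, and a cyclobutyl group sits on C2, joined through one of the four carbons of its own ring. C6 carries a carbonyl oxygen outside the ring and is bonded to both O1 and N3. N5 carries no substituent; its neighbours are N3 and C2, with the ring double bond drawn to C2. Which bonds must go? Two: C2-O1 breaks and N3-C6 breaks, which opens the ring at two places. What is new in the products? In `O=[C:6]=[O:1]`, C6-O1 rises to a double bond, and C6 now bears two double bonds to oxygen. In `CC[N-:3][N+:5]#[C:2]C1CCC1`, C2-N5 is drawn as a triple bond, N5 bears a positive formal charge and N3, next to its ethyl group, a negative one.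

Geometries from B3LYP-D3(BJ)/def2-SVP; on them electronic energies in the gas phase, barriers from the reactant at its lowest located minimum. From B3LYP-D3(BJ)/def2-SVP to B3LYP-D3(BJ)/def2-TZVP this step's barrier goes from 51.9 kcal/mol to 49.1 kcal/mol: by -2.8 kcal/mol. The class's own record, 92 steps computed alike: a median move of -2.8 kcal/mol, eight of ten from -3.2 kcal/mol to -2.5 kcal/mol: this step lies inside that span. For a next step of this class computed alike, add the class's median to its barrier at B3LYP-D3(BJ)/def2-SVP and allow 0.4 kcal/mol either way for the barrier at B3LYP-D3(BJ)/def2-TZVP: of the steps counted, eight of ten or more bear that out. On this step itself the barrier at B3LYP-D3(BJ)/def2-SVP lies 2.8 kcal/mol from the one at B3LYP-D3(BJ)/def2-TZVP; the median added brings it to 49.1 kcal/mol, 0.0 kcal/mol away: within the allowance. This step is not among the 92 steps counted.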